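Student: In `N=[C:7]=[N:5][CH:2]=[CH2:8]>>[H]/N=[C:7]1\[N:5]=[CH:2][CH2:8]1`, which bonds among C8, C7, C2 and N5 have to be made and broken, and what do two kinds of calculation give for the barrier?

Tutor: One bond has to be made, C8-C7, and none breaks outright: C2-C8 drops to a single bond, N5-C7 drops to a single bond, and C2-N5 rises to a double bond. The bonds that change in this step: a carbon-carbon bond forms, a carbon-nitrogen single bond becomes a double bond, a carbon-carbon double bond becomes a single bond and a carbon-nitrogen double bond becomes a single bond; the members of its class, steps that start from one molecule, drawn from a public data set and recomputed here, share this pattern. In the steps of one class the same bonds change and the same ones share an atom; the members have at most 10 non-hydrogen atoms. The reactant is a carbodiimide with a vinyl group on N5. Read along the chain: a terminal nitrogen carrying one hydrogen is doubly bonded to C7, C7 is doubly bonded to N5, N5 is singly bonded to C2, and C2 is doubly bonded to C8. C7 bears no hydrogen and has those two nitrogens as its neighbours. C2 bears one hydrogen, and C8, the methylene end, bears two. C8 and C7 are linked through C2 and N5, three bonds apart along the open chain. At the saddle point the reacting atoms form a ring of four atoms. The product has a four-membered ring of C7, N5, C2 and C8, closed by C8-C7, and C7 bears the nitrogen with its hydrogen outside that ring. On geometries from B3LYP-D3(BJ)/def2-SVP throughout: electronic energies in the gas phase, with barriers from the minimum at the reactant end of the path. At B3LYP/def2-SVP this step's barrier is 46.0 kcal/mol, at B3LYP-D3(BJ)/def2-SVP 45.6 kcal/mol: a move by -0.4 kcal/mol. Among the 289 steps of its class computed alike the median move is -0.3 kcal/mol; between -0.8 kcal/mol and +0.1 kcal/mol lie eight of ten: this step lies inside that span. A small median move, -0.3 kcal/mol: the allowance is what to mind; the barrier at B3LYP-D3(BJ)/def2-SVP of a next step computed alike is estimated by its barrier at B3LYP/def2-SVP with the class's median added, give or take 0.5 kcal/mol: eight of ten or more of the counted steps lay inside. Left as it stands, this step's 46.0 kcal/mol at B3LYP/def2-SVP lies 0.4 kcal/mol from its barrier at B3LYP-D3(BJ)/def2-SVP; the sum with the median, 45.7 kcal/mol, is 0.1 kcal/mol off, within the allowance. This step belongs to the 289 steps counted.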